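`[N-:6]=[N+:2]=[O:8].C[C:5](C)=[CH:3]C1OCCO1`

Two bonds have to be made, O8-C5 and N6-C3, and the reaction that calls for them is drawn as `[N-:6]=[N+:2]=[O:8].C[C:5](C)=[CH:3]C1OCCO1>>C[C:5]1(C)[O:8][N:2]=[N:6][C@H:3]1C1OCCO1`. As drawn, from left to right, this step is a 1,3-dipolar cycloaddition of nitrous oxide to an alkene. On the left stands nitrous oxide, a chain of the three atoms N6, N2 and O8, drawn with double bonds from N2 to each of its neighbours, a negative formal charge on N6 and a positive formal charge on N2. Its partner is an alkene whose double bond joins C5 to C3. C5 carries two methyl groups. C3 carries one hydrogen and a dioxolane ring, attached through the ring carbon that lies between the two ring oxygens. On the right stands a single molecule, built around a new five-membered ring of C5, O8, N2, N6 and C3, with N2 and N6 joined by a double bond. O8-N2 drops to a single bond, and C5-C3 drops to a single bond as well. As drawn, no pair of atoms loses its bond outright, and the product bears no formal charges. C3 is a stereocentre in the product, drawn as one configuration. The two levels differ in how the energy is computed, not in the structures: the geometries are those of B3LYP-D3(BJ)/def2-SVP; electronic energies in the gas phase are used throughout; each reaction energy is taken between the separate, relaxed molecules of the two sides. For this step the calculation gives a reaction energy of -14.4 kcal/mol at M06-2X/def2-TZVP and of -16.9 kcal/mol at ωB97M-V/def2-TZVP: the reaction energy shifts by -2.5 kcal/mol. Within the class, over 284 counted steps, shifts run from -2.9 kcal/mol to -1.8 kcal/mol in eight cases of ten, with a median of -2.3 kcal/mol; this step, one of those counted, lies inside that span. Given a further step of the class, the estimate of the reaction energy at ωB97M-V/def2-TZVP is the value at M06-2X/def2-TZVP less 2.3 kcal/mol, give or take 0.6 kcal/mol, that span's farthest reach from its median; what the margin covers is the shift's spread among the counted steps, not the error of either level. On this step: -14.4 kcal/mol less 2.3 kcal/mol gives -16.7 kcal/mol, where ωB97M-V/def2-TZVP gives -16.9 kcal/mol; the two values lie 0.2 kcal/mol apart, inside the margin; without the median shift the two values lie 2.5 kcal/mol apart.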